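Here is the problem as it is set. You are given the step `C/C=[C:3](/C)[C:7](N)(O)[C-:8]=[NH2+:9]>>C/C=[C:3](C)\[C:8](=[C:7](/N)O)[NH2:9]`, in which one molecule becomes one molecule. How high is the barrier, and where does the transition state stand between the two sides? The convention for the answer is this: barriers are counted from the reactant as the data set optimised it on its own; unless something else is named they are given in electronic energy, in the gas phase, at B3LYP-D3/TZVP. Bond orders and charges are ours, at B3LYP-D3(BJ)/def2-SVP on the geometries of the RGD1 data set; the energies are that set's own, at B3LYP-D3/TZVP; the set assigned the saddle point to this reaction with a trained classifier, and it reports no path followed from it at a DFT level. The data set lists this step in the opposite direction: the side told here as the reactant is the one that it lists as the product, and the barrier told here is counted from the data set's own energies of the saddle point and of that side.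

Now the solution, and you begin with the drawings alone. In the reactant `C/C=[C:3](/C)[C:7](N)(O)[C-:8]=[NH2+:9]`, C7 is a saturated carbon with four partners: an amino group, a hydroxyl group, the alkene carbon C3 and the carbon C8. C8 is drawn with a negative formal charge and a double bond to N9, which is drawn with the positive one. In the product `C/C=[C:3](C)\[C:8](=[C:7](/N)O)[NH2:9]` no formal charge is drawn at all. Which bonds have to change? C7-C3 breaks and C8-C3 forms, so the alkenyl group has changed places between two neighbouring carbons. In the product the bond C7-C8 is drawn double and C8-N9 is drawn single. How many atoms make up the reacting ring? Three: C3, C7 and C8.

What would you say about the saddle point with no computer at hand? A forecaster who saw only the structures reasoned that the loss of charge separation should put the product below the reactant. It reasoned that an alkenyl group should bind to both carbons at once, so it pictured C3 bridging them. It expected the breaking bond to be the shorter of the two and the forming bond to be the longer. On the height, the forecaster mistakenly argued that a carbanion as the receiving carbon should keep the cost down (C8 is really an aminocarbene carbon, and its carbene character is what eases such a shift), while it thought that the three-centre arrangement would add a cost of its own.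

Now you can ask the calculation, question by question. Take the geometry of the three-membered ring. On the breaking bond: the blind forecast of 1.95 Å for C7-C3 at the transition state came out 0.12 Å too long, which counts as a hit. On the forming bond: the forecast of 2.15 Å for C8-C3 came out 0.32 Å too long. Set the two distances side by side: C7-C3 at the transition state, 1.83 Å, and C8-C3, 1.83 Å, are about the same.

How far has each bond changed at that point? A word on the quantities you need for this: the charges are IAO charges and the bond orders are of Wiberg's kind, in the IAO basis, at B3LYP-D3(BJ)/def2-SVP on the data set's geometries. On the shares of change: C7-C3 has made 45% of its change in bond order at the transition state, and C8-C3 has made 49% of its change in bond order. The two bonds that keep their atoms joined show a bond order of 1.21 for C7-C8 and a bond order of 1.24 for C8-N9. Where does that place the saddle point? This is a central transition state.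

Where does the charge sit in the ring? The calculation gives C8 with a charge of -0.22 e at the transition state, C7 with a charge of 0.34 e and C3 with a charge of 0.01 e.

Last come the energies, one at a time. For the two sides the calculation gives a -37.2 kcal/mol reaction energy in electronic energy at B3LYP-D3/TZVP in the gas phase (between the molecules of the two sides, each as the data set optimised it on its own). For the climb itself it gives a barrier in electronic energy at B3LYP-D3/TZVP in the gas phase (above the reactant as the data set optimised it on its own) that comes to 28.7 kcal/mol. On that height: the blind forecast of 20.0 kcal/mol for the barrier in electronic energy at B3LYP-D3/TZVP in the gas phase (above the reactant as the data set optimised it on its own) came out 8.7 kcal/mol too low. And the way back? There the calculation gives a 65.8 kcal/mol reverse barrier in electronic energy at B3LYP-D3/TZVP in the gas phase (above the product as the data set optimised it on its own).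

In short: a barrier of 28.7 kcal/mol in electronic energy at B3LYP-D3/TZVP in the gas phase (above the reactant as the data set optimised it on its own); a central transition state.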